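Which bonds have to be made and broken in `[O:8]=[CH:2][CH2:3][SiH3:1]>>[O:8]([CH:2]=[CH2:3])[SiH3:1]`?

A new bond, Si1-O8, has to form, and Si1-C3 has to break. The step drawn here, read from left to right, is a 1,3-shift of a silyl group from carbon to oxygen.

On the left stands `[O:8]=[CH:2][CH2:3][SiH3:1]`, an aldehyde in which C2 is joined to O8 by a double bond and to C3 by a single bond, and C3 bears the silyl group through Si1. On the right stands `[CH2:3]=[CH:2][O:8][SiH3:1]`, a silyl enol ether in which O8 links C2 to Si1, and C3 ends the chain as a methylene carbon. C2-O8 drops to a single bond. C3-C2 rises to a double bond. Both molecules hold the same atoms, joined in a different order. Beyond these bonds, the two carbons and the silicon carry hydrogen alone: three on Si1, two on C3, one on C2. O8 carries no hydrogen on either side.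

By reaction energy is meant the difference between the reactant and the product, each at its lowest located minimum; the geometries come from B3LYP-D3(BJ)/def2-SVP and stay the same at both levels; all energies are electronic energies in the gas phase. From B3LYP-D3(BJ)/def2-SVP to B3LYP-D3(BJ)/def2-TZVP this step's reaction energy goes from -7.5 kcal/mol to -10.0 kcal/mol; that is a shift of -2.5 kcal/mol. Over 203 counted steps of this class, the median shift is -2.5 kcal/mol and eight of ten fall between -3.3 kcal/mol and -1.8 kcal/mol; this step is among those counted and lies inside that span. For a further step in this class, the class's rule gives that step's reaction energy at B3LYP-D3(BJ)/def2-TZVP as the one at B3LYP-D3(BJ)/def2-SVP less 2.5 kcal/mol, give or take 0.8 kcal/mol, as far as that span reaches from the median; it is the shift's spread that the margin measures: how near either level comes to the true value is another matter. On this step -7.5 kcal/mol less 2.5 kcal/mol gives -10.0 kcal/mol, which is the value computed at B3LYP-D3(BJ)/def2-TZVP to the tenth.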